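The forecaster thought first of a ring closure along a conjugated chain of four atoms. We can follow that on the board with `C[C:4]1=[C:2](N)[N:9]=[CH:8]C1`. C4 is double-bonded to C2, C2 bears the amino group and is singly bonded to N9, and N9 is double-bonded to C8. A methylene group already links C8 back to C4, so the reactant is a five-membered ring, and C4 carries a methyl group.

Now we draw the product, `C[C:4]12C[CH:8]1[N:9]=[C:2]2N`. The bond C4-C8 forms. C2-C4 drops to a single bond, C2-N9 rises to a double bond, and C8-N9 drops to a single bond. With the methylene bridge still in place, the product has a three-membered ring and a four-membered ring that share one edge.

The forecaster reasoned, mistakenly, that the reactant would give up the conjugation of its amino group with the rest of the chain; in the product that group is still conjugated, now with the C2-N9 double bond as an amidine. It reasoned that the small fused bicycle should cost a great deal of energy to build. The forecaster judged that nothing on either terminus would stabilise the saddle point, and it thought that the amino group would help the reactant more than the transition state. The forecaster concluded that the step should be very endothermic, so it expected a late transition state with the new bond already fairly short. It expected a barrier above that of an ordinary closure of this type, since the system should have to climb toward the product before reaching the saddle.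

We start with geometry and ask how close the two carbons have come. The optimised saddle point has a C4-C8 distance of 1.99 Å at the transition state, and the path ends with a C4-C8 distance of 1.52 Å at the product end of the path. On that separation, the blind forecast of 1.95 Å for C4-C8 at the transition state is 0.04 Å shorter than the calculated value and counts as a hit.

Next we ask how much bonding goes with that distance. A word on definitions: bond orders are Wiberg bond orders in the IAO basis and charges are IAO charges, at B3LYP-D3(BJ)/def2-SVP. The calculation finds C4-C8 with a bond order of 0.32 at the transition state, and C4-C8 stands at 27% of its change in bond order. Around the chain we read C2-C4 with a bond order of 1.22, C2-N9 with a bond order of 1.20 and C8-N9 with a bond order of 1.25. As for the sequence of events, along the path the bonds change in one stage. The charges at the two termini come next: we have C4 with a charge of -0.11 e at the reactant end of the path and C8 with a charge of 0.03 e. At the saddle point these become C4 with a charge of -0.21 e at the transition state and C8 with a charge of 0.20 e. The blind forecast that the transition state would be late does not hold: the saddle point is early.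

That leaves the energies, and here we fix our convention: what follows is electronic energy at ωB97M-V/def2-TZVP on geometries from B3LYP-D3(BJ)/def2-SVP in the gas phase wherever nothing else is named, with each barrier counted from the minimum at the reactant end of the path. Between the two ends we get a 36.4 kcal/mol reaction energy in electronic energy between the minima at the two ends of the path at ωB97M-V/def2-TZVP//B3LYP-D3(BJ)/def2-SVP in the gas phase. How high is the saddle point above the five-membered ring? Across the three methods, with the saddle point and the minima on both sides kept as optimised at B3LYP-D3(BJ)/def2-SVP, the barrier in electronic energy above the minimum at the reactant end of the path in the gas phase comes to 66.1 kcal/mol at B3LYP-D3(BJ)/def2-SVP, 65.4 kcal/mol at M06-2X/def2-TZVP and 65.4 kcal/mol at ωB97M-V/def2-TZVP. For the height of the climb, the blind forecast of 55.0 kcal/mol for the barrier in electronic energy above the minimum at the reactant end of the path at ωB97M-V/def2-TZVP//B3LYP-D3(BJ)/def2-SVP in the gas phase lies 10.4 kcal/mol under the calculated value.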